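Look first at what the forecaster had in hand: the two structures, the bonds that change, the level, the medium and the question. It saw none of the numbers of the calculation. So start where it started, with the reaction as drawn: `c1cc[n:2]c(C2OCCO2)c1.[CH2:7]1[O:3][O:5]1>>c1cc[n+:2]([O-:3])c(C2OCCO2)c1.[CH2:7]=[O:5]`. The step drawn here, read from left to right, is an oxidation of a pyridine at nitrogen to its N-oxide by a dioxirane. Partner A is `c1ccc(C2OCCO2)[n:2]c1`, which bears N2, and partner B is `[CH2:7]1[O:3][O:5]1`, which bears O3, O5 and C7.

What can you read off the drawing yourself? Partner A is a six-membered ring with N2 in it, and the carbon next to N2 carries a five-membered ring with two oxygens. Partner B is a three-membered ring of C7, O3 and O5. Which bonds must change? N2-O3 forms, O3-O5 breaks and O3-C7 breaks, so O3 ends up bonded to N2 alone. O5-C7 rises to a double bond, and C7 and O5 leave as the second product. In the product, N2 carries a positive formal charge and O3 a negative one.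

What did the forecaster make of this? The forecaster reasoned that N2 would attack O3 along the axis of the weak O3-O5 bond. It thought the ring nitrogen would be a moderate nucleophile, and it judged that the acetal group on the neighbouring carbon would reduce that nucleophilicity slightly. The forecaster expected that group to add a small cost to the approach as well. It expected partner B to be a strong oxygen donor, and it reasoned its way from that balance to a figure for the barrier.

And the saddle point? The forecaster reasoned that both N2-O3 and O3-O5 would be partway along there. It expected N2-O3 to be still long and O3-O5 to be stretched from its ring value, and it guessed a length for each. It argued that a large driving force and a moderate nucleophile would place the transition state in the middle of the path.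

Now to the calculation, which locates a saddle point with a single imaginary frequency of 389i cm-1. Look at the motion in that mode: of the stretching of the three forming and breaking bonds in the imaginary mode, N2-O3 makes up 51%. Of the stretching of the three forming and breaking bonds in the imaginary mode, O3-O5 makes up 40%.

How long is the new bond at this point? The path carries it to N2-O3 at 1.27 Å at the product end of the path, and the optimised saddle point has N2-O3 at 1.80 Å at the transition state. The forecast of 1.95 Å for N2-O3 turned out 0.15 Å too long, which counts as a hit.

And the peroxide bond? The path starts with O3-O5 at 1.50 Å at the reactant end of the path and reaches O3-O5 at 1.93 Å at the transition state. The forecast of 1.85 Å for O3-O5 turned out 0.08 Å too short, which counts as a hit. For the remaining ring bond, the path starts with O3-C7 at 1.38 Å at the reactant end of the path and reaches O3-C7 at 1.44 Å at the transition state.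

How far has each bond come? Here by bond order is meant the Wiberg bond order in the IAO basis, at B3LYP-D3(BJ)/def2-SVP. The saddle point carries an N2-O3 bond order of 0.49 at the transition state, an O3-O5 bond order of 0.45 and an O3-C7 bond order of 0.85. Beside these stands an O5-C7 bond order of 1.15. N2-O3 has covered 38% of the way to its product bond order. O3-O5 has covered 54% of the way to its product bond order. O3-C7 has covered 12% of the way to its product bond order. The three forming and breaking bonds have made 35% of their change in bond order on average. The blind forecast that the transition state would be central does not hold: the saddle point is early. Along the path the bonds change in one stage.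

Now you can turn to the energies, and one convention covers them: what follows is free energy (low modes after Grimme, 1 M) at ωB97M-V/def2-TZVP on geometries from B3LYP-D3(BJ)/def2-SVP in the gas phase, with each barrier counted from the complex of the two partners, wherever nothing else is named. Next, split the saddle point into its two partners. Which partner pays more? The electronic distortion energy of partner B at B3LYP-D3(BJ)/def2-SVP in the gas phase, 29.9 kcal/mol, is larger than that of partner A, 4.4 kcal/mol. Against that stands an electronic interaction energy of -30.0 kcal/mol between the two distorted partners at the transition state at B3LYP-D3(BJ)/def2-SVP in the gas phase. For the frontier orbitals, the gap from the HOMO of partner B to the LUMO of partner A at B3LYP-D3(BJ)/def2-SVP, 6.5 eV, is larger than the gap from the HOMO of partner A to the LUMO of partner B at B3LYP-D3(BJ)/def2-SVP, 5.9 eV.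

What does the whole step deliver? The two ends of the path lie apart by a reaction energy of -27.1 kcal/mol in free energy (low modes after Grimme, 1 M) between the minima at the two ends of the path at ωB97M-V/def2-TZVP//B3LYP-D3(BJ)/def2-SVP in the gas phase.

And how high is the barrier? One set of structures, the saddle point and the minima on both sides as optimised at B3LYP-D3(BJ)/def2-SVP, gives a barrier in free energy (low modes after Grimme, 1 M) above the complex of the two partners in the gas phase of 14.6 kcal/mol at B3LYP-D3(BJ)/def2-SVP, 25.5 kcal/mol at M06-2X/6-311+G(d,p), 18.2 kcal/mol at PBE0-D3(BJ)/def2-SVP, 23.3 kcal/mol at ωB97X-D/def2-TZVP and 24.7 kcal/mol at ωB97M-V/def2-TZVP. The blind forecast of 14.0 kcal/mol for the barrier in free energy (low modes after Grimme, 1 M) above the complex of the two partners at ωB97M-V/def2-TZVP//B3LYP-D3(BJ)/def2-SVP in the gas phase turned out 10.7 kcal/mol too low.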